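For the step `FC(F)(F)O[c:9]1nc[cH:7][n:2][n:4]1.Clc1ccc(C[C:6]#[CH:3])cc1>>FC(F)(F)O[c:9]1nc[cH:7][c:6](Cc2ccc(Cl)cc2)[cH:3]1.[N:2]#[N:4]`, how high is the barrier, and how does its value depend on the kind of energy and on the zero of the count?

C9-C3 and C7-C6 have to form, and C9-N4 and N2-C7 have to break. C9 carries the trifluoromethoxy group and is bonded to N4 in the ring, while C7 is bonded to N2. The alkyne brings C3, its terminal carbon with one hydrogen, and C6, which carries the chlorobenzyl group. N2 and N4 stay bonded to each other and leave as dinitrogen. The ring nitrogen and the CH group between C9 and C7 stay in place.

As drawn, from left to right, this step is a Diels-Alder reaction of a triazine or pyridazine with an alkyne in which dinitrogen leaves in the same kinetic step. From the saddle point the path followed at this level leads down to the aromatic ring and dinitrogen; at the bicyclic adduct's geometry, far below the saddle point, it crosses a nearly flat shelf, falling only a little, without stopping at a minimum: on this path cycloaddition and loss of dinitrogen are one step.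

How high does the saddle point lie, then, and which number answers that question? Each kind of energy has a figure of its own, and each figure needs a stated zero. One convention comes ahead of any energy: what follows is electronic energy at ωB97M-V/def2-TZVP on geometries from B3LYP-D3(BJ)/def2-SVP in the gas phase, with each barrier counted from the separated molecules, wherever nothing else is named. The bare figure for this saddle point is a barrier of 21.5 kcal/mol above the separated molecules, in electronic energy at ωB97M-V/def2-TZVP//B3LYP-D3(BJ)/def2-SVP in the gas phase.

The vibrations enter next, and the zero-point term brings a barrier of 22.2 kcal/mol above the separated molecules, in electronic energy with zero-point energy at ωB97M-V/def2-TZVP//B3LYP-D3(BJ)/def2-SVP in the gas phase. The next quantity is the heat taken up at constant pressure on going to the saddle point. On that footing the calculation reaches a barrier of 21.7 kcal/mol above the separated molecules, in enthalpy at ωB97M-V/def2-TZVP//B3LYP-D3(BJ)/def2-SVP in the gas phase.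

Free energy is the next kind, and the harmonic treatment gives a barrier of 36.1 kcal/mol above the separated molecules, in free energy (harmonic, 1 atm) at ωB97M-V/def2-TZVP//B3LYP-D3(BJ)/def2-SVP in the gas phase. With the low modes treated separately, the step has a barrier of 37.2 kcal/mol above the separated molecules, in free energy (low modes after Grimme, 1 atm) at ωB97M-V/def2-TZVP//B3LYP-D3(BJ)/def2-SVP in the gas phase. The standard state remains to be changed. In the harmonic treatment the step then has a barrier of 34.2 kcal/mol above the separated molecules, in free energy (harmonic, 1 M) at ωB97M-V/def2-TZVP//B3LYP-D3(BJ)/def2-SVP in the gas phase. Its counterpart with the low modes treated separately is a barrier of 35.3 kcal/mol above the separated molecules, in free energy (low modes after Grimme, 1 M) at ωB97M-V/def2-TZVP//B3LYP-D3(BJ)/def2-SVP in the gas phase.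

From where is the barrier counted? Every figure up to here starts from the separated molecules. The two partners also form a complex, and this minimum at the reactant end of the path is a second zero. Counted from it, the step shows a barrier of 30.2 kcal/mol above the complex of the two partners, in electronic energy at ωB97M-V/def2-TZVP//B3LYP-D3(BJ)/def2-SVP in the gas phase. The same zero, with the low modes treated separately and the changed standard state, brings a barrier of 31.8 kcal/mol above the complex of the two partners, in free energy (low modes after Grimme, 1 M) at ωB97M-V/def2-TZVP//B3LYP-D3(BJ)/def2-SVP in the gas phase.

Where does the step lead? The step has a reaction energy that comes to -96.5 kcal/mol between the minima at the two ends of the path, in electronic energy at ωB97M-V/def2-TZVP//B3LYP-D3(BJ)/def2-SVP in the gas phase. The path has a reaction energy that comes to -92.5 kcal/mol between the minima at the two ends of the path, in electronic energy at B3LYP-D3(BJ)/def2-SVP in the gas phase.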